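`CC(C)(C)[S@:2](=[O:4])[S:1][CH2:6]c1cc(F)cc(F)c1`

In the reactant, S2 carries a carbon with three methyl groups and is drawn with a double bond to O4, while C6 carries a phenyl ring whose two fluorine atoms both stand meta to C6: `CC(C)(C)[S@:2](=[O:4])[S:1][CH2:6]c1cc(F)cc(F)c1>>CC(C)(C)[S:2][OH:4].Fc1cc(F)cc([CH:6]=[S:1])c1`. The step drawn here, read from left to right, is a syn elimination of a thiosulfinate over five centres, giving a thiocarbonyl compound and a sulfenic acid.

S2 has three neighbours in the reactant, namely that alkyl carbon, O4 and S1, and it is drawn as a stereocentre. S1 has two neighbours, S2 and C6. C6 is a methylene carbon between S1 and the aryl ring, and H6 is one of its two hydrogens. H6 leaves C6 and passes to O4: the H6-C6 bond breaks and the H6-O4 bond forms. The S1-S2 bond also breaks, and the reactant separates into two molecules. The C6-S1 bond rises to a double bond, and the S2-O4 bond drops to a single bond. At the saddle point, H6, C6, S1, S2 and O4 form a ring of five atoms. One product is the sulfenic acid `CC(C)(C)[S:2][OH:4]`, in which S2 has the alkyl carbon and O4 as its two neighbours and O4 bears the former H6; S2 is no longer a stereocentre. The other product is the thiocarbonyl compound `Fc1cc(F)cc([CH:6]=[S:1])c1`, in which C6 bears one hydrogen and the aryl ring.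

One level serves throughout, B3LYP-D3(BJ)/def2-SVP, and the energies are electronic; a barrier is counted from the reactant at its lowest located minimum; no structure was relaxed in a solvent model: each such model acts on the gas-phase geometries as they are. This step's barrier stands at 14.5 kcal/mol in the gas phase and at 15.3 kcal/mol in a conductor-like polarizable continuum model of acetonitrile, and the shift is +0.8 kcal/mol. Among the steps counted for the class, 96 in all, the barrier shifts by a median of +0.9 kcal/mol, in eight of ten steps by +0.1 kcal/mol to +1.5 kcal/mol; this step belongs to those counted and lies within that span. If a further step of this class is in question, the estimate of the barrier in the conductor-like model of acetonitrile is the value in the gas phase plus 0.9 kcal/mol; the margin that goes with the estimate is 0.8 kcal/mol, the farthest that the span runs from its median; what the margin covers is the shift's spread among the counted steps, not a model's error; the margin of this class is larger than half of its median shift (0.8 kcal/mol against 0.9 kcal/mol): in eight of ten counted steps the barrier shifts the same way, by +0.1 kcal/mol at one end and +1.5 kcal/mol at the other, so the class gives the direction and not the size. For the step at hand, 14.5 kcal/mol plus 0.9 kcal/mol gives 15.4 kcal/mol, and the calculation in the conductor-like model of acetonitrile has 15.3 kcal/mol; the gap, 0.1 kcal/mol, lies inside the margin; the barrier in the gas phase, left as it is, lies 0.8 kcal/mol from the value computed in the conductor-like model of acetonitrile. A basis as small as def2-SVP describes oxidised sulfur poorly. B3LYP-D3(BJ)/def2-SVP puts this step's gas-phase barrier too low: on the same geometries ωB97M-V/def2-TZVP gives 23.9 kcal/mol.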